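In the reactant of `COC(=O)c1ccc([C:9]2=[C:4](Cl)[CH2:8][C:7](=[O:1])[CH2:5]2)cc1>>COC(=O)c1ccc([C:9]([C:4](Cl)=[CH2:8])=[CH2:5])cc1.[C-:7]#[O+:1]`, a chlorine atom sits on C4, and a benzene ring carrying a methyl ester in the para position sits on C9. C4 and C9 are joined by the ring's double bond, so the chlorine and the aryl group stand on the two alkene carbons. Each of these carbons has one methylene neighbour in the ring: C8 next to C4, and C5 next to C9. Both methylene carbons are bonded to C7, the carbonyl carbon, which carries O1 and no further substituent. The ring thus has five atoms, C4, C8, C7, C5 and C9. It is a cyclic ketone in which a methylene group on each side separates the carbonyl group from the double bond.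

The right side of the reaction holds two molecules, `[CH2:8]=[C:4](Cl)[C:9](=[CH2:5])c1ccc(C(=O)OC)cc1` and `[C-:7]#[O+:1]`. The ring has opened, and C7 has left with O1 as carbon monoxide. To reach that state, C7 has to lose both of its ring bonds: C8-C7 breaks and C5-C7 breaks in the same step, and no new bond forms between separate atoms. The skeleton that remains is the open chain C5, C9, C4, C8. C8-C4 rises to a double bond, C9-C5 rises to a double bond, and C4-C9 drops to a single bond, so the one ring alkene becomes a conjugated diene. The chlorine stays on C4 and the aryl group stays on C9; these are now the two inner carbons of the diene, and C5 and C8 are its methylene ends. C7-O1 passes from the double bond of the ketone to the triple bond of carbon monoxide, drawn with a formal negative charge on C7 and a formal positive charge on O1.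

How high is the barrier to this extrusion?

Each number in a solvent rests on single points at the gas-phase geometries, in electronic energy at B3LYP-D3(BJ)/def2-SVP, and is set against the gas phase; the barrier is counted from the minimum at the reactant end of the path; up to 0.5 kcal/mol counts as about the same. For this extrusion the calculation gives a barrier of 57.1 kcal/mol in the gas phase. With the conductor-like model, acetonitrile raises the barrier by 2.0 kcal/mol; toluene raises it by 1.1 kcal/mol. With SMD, acetonitrile raises the barrier by 4.1 kcal/mol; toluene raises it by 3.3 kcal/mol. Between the conductor-like model and SMD the barrier differs most for toluene: by 2.2 kcal/mol, SMD's being the higher. By charge is meant the IAO charge. The labelled atoms are, as drawn, the five ring carbons C4, C5, C7, C8 and C9 and the carbonyl oxygen O1: C8-C7 and C5-C7 break, C8-C4 and C9-C5 rise to double bonds, C4-C9 drops to a single bond, and C7-O1 gains triple-bond character. Signs aside, the labelled atoms bear 0.41 e less charge at the transition state than at the reactant end of the path. In every 100 steps computed alike whose labelled atoms bear over 0.10 e less charge, signs aside, at the transition state, acetonitrile in the conductor-like model lowers the barrier in 31, raises it in 34 and leaves it about the same in 35: this step belongs to the 34 with the higher barrier; in SMD acetonitrile raises this step's barrier.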